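Let us start at the board with what is drawn: `C1COC([N+:5]([CH-:2][CH:8]=[CH2:7])=[CH2:6])O1>>C1COC([N:5]2[CH:2]=[CH:8][CH2:7][CH2:6]2)O1`. On the left, N5 carries a dioxolane ring, attached through the ring carbon that stands between the two oxygens. N5 also carries the methylene carbon C6 through a double bond, and it bears the formal positive charge. Its third neighbour is C2, a carbon with one hydrogen and the formal negative charge. C2 in turn carries a vinyl group, made up of C8 and the terminal methylene carbon C7. We can trace a chain of five atoms here: C6, N5, C2, C8, C7. Its two ends are the atoms that meet, so a ring closes.

The right-hand side holds a new five-membered ring beside the old one. Its atoms are N5, C2, C8, C7 and C6. Both formal charges are gone there, and the dioxolane ring is drawn alike on both sides. Reading across the arrow, C6-C7 forms. C2-C8 rises to a double bond. N5-C6 drops to a single bond, and C8-C7 drops to a single bond as well.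

As drawn, from left to right, this step is a 1,5-electrocyclisation of a C-vinyl azomethine ylide.

Two conventions come in here. The bond orders are of Wiberg's kind, in the IAO basis and the charges are IAO charges. Barriers are counted from the minimum at the reactant end of the path; unless something else is named they are given in electronic energy, in the gas phase, at B3LYP-D3(BJ)/def2-SVP.

The atoms to look at are C6 and C7, the two methylene ends that the new bond joins. 1% into the stretch of the path in which the bonds change, the electronic energy at B3LYP-D3(BJ)/def2-SVP in the gas phase stands at 5.6 kcal/mol above the minimum at the reactant end of the path; C6-C7 is 2.82 Å long (bond order 0.23).

Where does the transition state lie? The transition state comes at 33% of the stretch of the path in which the bonds change.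

What length does C6-C7 have at that saddle point? 33% into the stretch of the path in which the bonds change, the electronic energy at B3LYP-D3(BJ)/def2-SVP in the gas phase stands at 10.3 kcal/mol above the minimum at the reactant end of the path; C6-C7 is 2.48 Å long (bond order 0.44).

How high is the climb to it? The calculation gives a barrier in electronic energy above the minimum at the reactant end of the path at B3LYP-D3(BJ)/def2-SVP in the gas phase that comes to 10.3 kcal/mol. Beside it stands a barrier in electronic energy above the minimum at the reactant end of the path at ωB97M-V/def2-TZVP//B3LYP-D3(BJ)/def2-SVP in the gas phase that comes to 8.6 kcal/mol.

How far has the bond change come at the transition state? Judged by how far the bond change has come at the transition state, 31% (under 40% early, over 60% late), the transition state is early; the per cent of the stretch says where it lies on the way, which is another measure.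

Where along the stretch does C6-C7 reach the midpoint of its change? C6-C7 reaches half of its change at 47% of the stretch of the path in which the bonds change.

The path runs in one stage.

The pair to look at is again C6 and C7. 100% into the stretch of the path in which the bonds change, the electronic energy at B3LYP-D3(BJ)/def2-SVP in the gas phase stands at 29.3 kcal/mol below the minimum at the reactant end of the path; C6-C7 is 1.72 Å long (bond order 0.96). The point at 100% of that stretch is not the path's end: its energy stands 11.1 kcal/mol above the minimum at the product end of the path. The step comes out with a reaction energy of -40.4 kcal/mol in electronic energy between the minima at the two ends of the path at B3LYP-D3(BJ)/def2-SVP in the gas phase.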